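In `CC[N:3]=[N+:9]=[N-:4].COC[C:5](C)=[CH2:1]>>CC[N:3]1[N:9]=[N:4][CH2:1][C@@:5]1(C)COC` the bonds that have to be made are N3-C5 and N4-C1. Every atom of the two reactants stays in the product, and every pair of atoms bonded on the left remains bonded on the right. What is given up is bond order as drawn: C5-C1 drops to a single bond, and N3-N9 drops to a single bond, whereas N9-N4 is drawn double on both sides. The step drawn here, read from left to right, is a 1,3-dipolar cycloaddition of an azide to an alkene.

The azide `CC[N:3]=[N+:9]=[N-:4]` carries an ethyl group on N3, has N4 as its terminal nitrogen and has N9 between those two; N9 bears a formal positive charge and N4 a formal negative one. In the alkene `COC[C:5](C)=[CH2:1]`, C1 is the methylene end of the double bond, and C5 bears a methyl group and a methoxymethyl group. The two ends of the nitrogen chain therefore meet the two ends of the double bond. The product `CC[N:3]1[N:9]=[N:4][CH2:1][C@@:5]1(C)COC` holds a five-membered ring of N3, N9, N4, C1 and C5, is drawn with no formal charges, and has the ethyl group still on N3 and the methyl and methoxymethyl groups still on C5. Read around the ring, N3 is bonded to N9 and C5, and N4 to N9 and C1.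

That much the drawings settle; the energies and the course of the path they leave open. Unless the sentence names something else, read every energy as electronic energy at B3LYP-D3(BJ)/def2-SVP in the gas phase and every barrier as measured from the complex of the two partners. The bond orders are of Wiberg's kind, in the IAO basis.

Follow the path from the reactant end, with the eye on N3 and C5 and on N4 and C1: the point at 26% of the stretch of the path in which the bonds change has an electronic energy at B3LYP-D3(BJ)/def2-SVP in the gas phase of 15.3 kcal/mol above the complex of the two partners, with 2.34 Å for N3-C5 (bond order 0.14), 2.34 Å for N4-C1 (0.17). Where does the transition state lie? 44% of the stretch of the path in which the bonds change lies before the transition state. How high does it stand? The climb comes out as a 17.9 kcal/mol barrier in electronic energy above the complex of the two partners at B3LYP-D3(BJ)/def2-SVP in the gas phase, with a 22.8 kcal/mol barrier in electronic energy above the complex of the two partners at ωB97M-V/def2-TZVP//B3LYP-D3(BJ)/def2-SVP in the gas phase beside it. How far have the two forming bonds come there? At the transition state the two forming bonds stand, on average, at 34% of their change in bond order; under 40% counts as early and over 60% as late, so it is early; the per cent of the stretch measures something else, the place on the way. Along the path the bonds change in one stage.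

The same two atom pairs, N3 with C5 and N4 with C1, come up again, and the point at 50% of the stretch of the path in which the bonds change has an electronic energy at B3LYP-D3(BJ)/def2-SVP in the gas phase of 17.5 kcal/mol above the complex of the two partners, with 2.13 Å for N3-C5 (bond order 0.36), 2.04 Å for N4-C1 (0.47). From the point at 50% of that stretch the energy has 40.5 kcal/mol yet to fall to the minimum at the product end of the path. The step carries a -23.0 kcal/mol reaction energy in electronic energy between the minima at the two ends of the path at B3LYP-D3(BJ)/def2-SVP in the gas phase.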